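`COB(OC)[C:9]1=[CH:3][C@H:7]2[O:11][C:5](=O)[C@:10]1(Cl)[CH:6]=[CH:8]2>>O=[C:5]=[O:11].COB(OC)[c:9]1[c:10](Cl)[cH:6][cH:8][cH:7][cH:3]1`

`CC(C)(C)[C:9]1=[CH:3][C@@H:7]2[O:11][C:5](=O)[C@@:10]1(Cl)[CH:6]=[CH:8]2>>O=[C:5]=[O:11].CC(C)(C)[c:9]1[c:10](Cl)[cH:6][cH:8][cH:7][cH:3]1`

Read from left to right, both reactions drawn here are of one class: each is a retro-Diels-Alder loss of carbon dioxide from the bicyclic adduct of a 2-pyrone and an alkyne.

The dimethoxyboryl member and the tert-butyl member share one bicyclic core and one set of breaking bonds. Each reactant is a lactone with two bridgehead carbons: C7, which carries a hydrogen, and C10, which carries chlorine. Three bridges of two atoms each join them. From C10 to C7, one bridge runs through C9 and C3, which share a double bond; a second runs through C6 and C8, which also share a double bond; the third is the ester bridge, made up of the carbonyl carbon C5 and the ring oxygen O11. Two bonds break in each reaction: C10-C5 and C7-O11. Both are links between the ester bridge and a bridgehead, and neither reaction has a bond that forms between atoms previously apart. The O11-C5 bond rises to a double bond as C5, O11 and the carbonyl oxygen leave as carbon dioxide.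

The one group that is changed stands on C9. In the dimethoxyboryl member, a boron atom bearing two methoxy groups is bonded to C9; in the tert-butyl member, a carbon atom bearing three methyl groups is bonded there. C9 keeps all its bonds to ring atoms and is directly bonded to C10, an atom that loses a bond. The second product of each member is a benzene ring built from C3, C6, C7, C8, C9 and C10, with chlorine on C10 and the changed group on the adjacent C9.

The energies at both levels rest on the geometries optimised at B3LYP-D3(BJ)/def2-SVP; both members' barriers are counted from the reactant at its lowest located minimum; which barrier is the lower is said only for gaps over 1.0 kcal/mol; every barrier below is an electronic energy in the gas phase.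

For the dimethoxyboryl member the barrier at B3LYP-D3(BJ)/def2-SVP is 15.5 kcal/mol, for the tert-butyl member it is 13.6 kcal/mol; the tert-butyl member's is the lower by 1.9 kcal/mol.

The dimethoxyboryl member comes to a barrier of 13.7 kcal/mol at B3LYP-D3(BJ)/def2-TZVP, the tert-butyl member to one of 12.0 kcal/mol; between the two lies a gap of 1.7 kcal/mol, the tert-butyl member being the lower.

The dimethoxyboryl member's barrier moves by -1.8 kcal/mol from B3LYP-D3(BJ)/def2-SVP to B3LYP-D3(BJ)/def2-TZVP, the tert-butyl member's by -1.6 kcal/mol; with its sign, as the tert-butyl member's barrier less the dimethoxyboryl member's, the gap reads -1.9 kcal/mol and then -1.7 kcal/mol: a move of 0.2 kcal/mol.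

Across 329 counted pairs of 247 reactions in this class, a single barrier moves by a median of 1.6 kcal/mol, the gap of a pair by a median of 0.2 kcal/mol, signs left aside; eight of ten gaps stay within 0.3 kcal/mol; the order that is called at B3LYP-D3(BJ)/def2-SVP, in 129 pairs, stands at B3LYP-D3(BJ)/def2-TZVP in 111, is turned round in none and is too close to call in 18; this pair is among those counted.

Should a further pair of this class come up, the estimate of the gap at B3LYP-D3(BJ)/def2-TZVP is the gap at B3LYP-D3(BJ)/def2-SVP, to within 0.3 kcal/mol in eight cases of ten; a barrier by itself moves by 1.6 kcal/mol in the median, at least twice as far as a gap (0.2 kcal/mol); these numbers are on the change of level alone, not on how true either level is.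

For this pair the gap's move is 0.2 kcal/mol: within the 0.3 kcal/mol that covers eight cases of ten; the tert-butyl member has the lower barrier at B3LYP-D3(BJ)/def2-SVP and at B3LYP-D3(BJ)/def2-TZVP alike: the order holds.

How often such an estimate holds was counted on some computed cases of the class; for further cases it may hold less often.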